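Notes to self on one step, `CC(C)C/[CH:2]=[CH:6]/[CH2:8][Se@@:9](C)=[O:5]>>CC(C)C[C@@H:2]([CH:6]=[CH2:8])[O:5][Se:9]C`: C2-O5 has to form and C8-Se9 has to break. On the left, Se9 carries a methyl group, O5 and the chain through C8, the double bond lies between C2 and C6, and C2 also bears the isobutyl group. On the right, O5 stands between C2 and Se9, the selenium keeps its methyl group, and the double bond lies between C6 and C8 at the end of the chain. In the same step, C6-C8 rises to a double bond, C2-C6 drops to a single bond, and Se9-O5 drops to a single bond. The step drawn here, read from left to right, is a [2,3]-sigmatropic rearrangement of an allylic sulfoxide or selenoxide (the Mislow-Evans type). At the saddle point the reacting atoms form a ring of five atoms: C2, C6, C8, Se9 and O5.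

The saddle point and the minima on both sides were optimised at B3LYP-D3(BJ)/def2-SVP, and every other level in these notes is a single point on those geometries. What is open? How high is the barrier at the geometry's own level, how far does each other level differ from that number, and what does each give for the reaction energy?

Here the level is B3LYP-D3(BJ)/def2-SVP in the gas phase, energies are told in electronic energy and a barrier is measured from the reactant at its lowest located minimum, save where something else is named. The calculation finds a barrier that comes to 8.8 kcal/mol in electronic energy above the reactant at its lowest located minimum at B3LYP-D3(BJ)/def2-SVP in the gas phase. Between the two ends of the step stands a -17.1 kcal/mol reaction energy in electronic energy between the reactant and the product, each at its lowest located minimum at B3LYP-D3(BJ)/def2-SVP in the gas phase. Every shift below is counted against this reference.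

Now the basis set alone changes, with B3LYP-D3(BJ)/def2-TZVP. This single point gives a barrier that comes to 10.6 kcal/mol in electronic energy above the reactant at its lowest located minimum at B3LYP-D3(BJ)/def2-TZVP//B3LYP-D3(BJ)/def2-SVP in the gas phase. For the overall step I note a -10.8 kcal/mol reaction energy in electronic energy between the reactant and the product, each at its lowest located minimum at B3LYP-D3(BJ)/def2-TZVP//B3LYP-D3(BJ)/def2-SVP in the gas phase. With B3LYP-D3(BJ)/def2-SVP as the reference, B3LYP-D3(BJ)/def2-TZVP//B3LYP-D3(BJ)/def2-SVP gives a barrier, counted from the reactant at its lowest located minimum, that is 1.8 kcal/mol higher, in electronic energy in the gas phase.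

Next functional, back on the basis set of the geometry's own level: what does PBE0-D3(BJ)/def2-SVP make of this saddle point? It has a barrier that comes to 11.5 kcal/mol in electronic energy above the reactant at its lowest located minimum at PBE0-D3(BJ)/def2-SVP//B3LYP-D3(BJ)/def2-SVP in the gas phase. The two ends of the step are separated by a -16.3 kcal/mol reaction energy in electronic energy between the reactant and the product, each at its lowest located minimum at PBE0-D3(BJ)/def2-SVP//B3LYP-D3(BJ)/def2-SVP in the gas phase. With B3LYP-D3(BJ)/def2-SVP as the reference, PBE0-D3(BJ)/def2-SVP//B3LYP-D3(BJ)/def2-SVP gives a barrier, counted from the reactant at its lowest located minimum, that is 2.7 kcal/mol higher, in electronic energy in the gas phase.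

Then the basis set changes again, with PBE0-D3(BJ)/def2-TZVP. Here I write down a barrier that comes to 13.4 kcal/mol in electronic energy above the reactant at its lowest located minimum at PBE0-D3(BJ)/def2-TZVP//B3LYP-D3(BJ)/def2-SVP in the gas phase. The product side comes with a -9.9 kcal/mol reaction energy in electronic energy between the reactant and the product, each at its lowest located minimum at PBE0-D3(BJ)/def2-TZVP//B3LYP-D3(BJ)/def2-SVP in the gas phase. With B3LYP-D3(BJ)/def2-SVP as the reference, PBE0-D3(BJ)/def2-TZVP//B3LYP-D3(BJ)/def2-SVP gives a barrier, counted from the reactant at its lowest located minimum, that is 4.6 kcal/mol higher, in electronic energy in the gas phase.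

Two functionals remain, each with one basis set in these notes. For ωB97X-D/def2-SVP, the saddle point stands at a barrier that comes to 14.8 kcal/mol in electronic energy above the reactant at its lowest located minimum at ωB97X-D/def2-SVP//B3LYP-D3(BJ)/def2-SVP in the gas phase. The overall step carries a -18.9 kcal/mol reaction energy in electronic energy between the reactant and the product, each at its lowest located minimum at ωB97X-D/def2-SVP//B3LYP-D3(BJ)/def2-SVP in the gas phase. With B3LYP-D3(BJ)/def2-SVP as the reference, ωB97X-D/def2-SVP//B3LYP-D3(BJ)/def2-SVP gives a barrier, counted from the reactant at its lowest located minimum, that is 6.0 kcal/mol higher, in electronic energy in the gas phase.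

The last single point on the geometries from above yields a barrier that comes to 15.9 kcal/mol in electronic energy above the reactant at its lowest located minimum at M06-2X/def2-TZVP//B3LYP-D3(BJ)/def2-SVP in the gas phase. For the step as a whole there is a -15.1 kcal/mol reaction energy in electronic energy between the reactant and the product, each at its lowest located minimum at M06-2X/def2-TZVP//B3LYP-D3(BJ)/def2-SVP in the gas phase. With B3LYP-D3(BJ)/def2-SVP as the reference, M06-2X/def2-TZVP//B3LYP-D3(BJ)/def2-SVP gives a barrier, counted from the reactant at its lowest located minimum, that is 7.1 kcal/mol higher, in electronic energy in the gas phase.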